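Exam question: which bonds change when the two molecules below combine, and what barrier does the calculation give for this step in each setting?

In `CC(=O)[C:6]#[N+:9][O-:5]` the carbon C6 carries an acetyl group and is triple-bonded to N9; N9 bears a formal positive charge and is bonded to O5, which bears a formal negative charge. The chain C6, N9, O5 is the nitrile oxide unit, and its two end atoms are C6 and O5. In `C[C:8]([N+](=O)[O-])=[CH2:1]` the double bond runs from C8 to the methylene end C1, and C8 carries both a methyl group and a nitro group. The reaction as drawn is `CC(=O)[C:6]#[N+:9][O-:5].C[C:8]([N+](=O)[O-])=[CH2:1]>>CC(=O)[C:6]1=[N:9][O:5][CH2:1][C@:8]1(C)[N+](=O)[O-]`.

Reading the product by its labels, C6 is now bonded to C8, and O5 is bonded to C1. The three-atom chain and the two alkene carbons therefore close into one ring of five atoms as drawn, running C6, N9, O5, C1, C8 and back to C6. Two bonds form, C6-C8 and O5-C1, and both belong to the same step. C6-N9 drops from a triple to a double bond, and C8-C1 drops to a single bond. The formal charges on N9 and O5 are gone from the product.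

The orientation can also be read from the drawing: the carbon end of the chain meets the alkene carbon that bears the substituents, and the oxygen end meets the methylene end. The acetyl group on C6 and the nitro group on C8 therefore stand on adjacent ring atoms. C8 now bears four different groups, namely the methyl group, the nitro group, C1 and C6, and the product is drawn with one configuration at that centre. At the saddle point between these structures, the reacting atoms C6, N9, O5, C1 and C8 form a ring of five atoms.

Each number in a solvent rests on single points at the gas-phase geometries, in electronic energy at B3LYP-D3(BJ)/def2-SVP, and is set against the gas phase; the barrier is counted from the complex of the two partners; up to 0.5 kcal/mol counts as about the same.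

For this step the calculation gives a barrier of 17.5 kcal/mol in the gas phase.

For acetonitrile, the conductor-like model lowers the barrier by 2.0 kcal/mol; SMD lowers it by 1.9 kcal/mol.

For toluene, the conductor-like model lowers the barrier by 1.1 kcal/mol; SMD lowers it by 0.5 kcal/mol: the second counts as about the same as in the gas phase.

Of the two solvents in the conductor-like model, acetonitrile gives the lower barrier, by 0.9 kcal/mol.

The acetyl group on C6 and the methyl and nitro groups on C8 keep their bonds to these atoms in the drawn product.

The charges are IAO charges.

The labelled atoms are C6, N9 and O5 of the nitrile oxide unit and C8 and C1 of the alkene, and at them C6-C8 and O5-C1 form, C6-N9 drops to a double bond and C8-C1 drops to a single bond.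

At the transition state the labelled atoms bear 0.27 e less charge, signs aside, than at the reactant end of the path.

Of every 100 steps computed alike whose labelled atoms bear over 0.10 e less charge, signs aside, at the transition state, acetonitrile in the conductor-like model lowers the barrier in 31, leaves it about the same in 37 and raises it in 32: this step is one of the 31 with the lower barrier; in SMD acetonitrile lowers this step's barrier.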